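One bond has to be made in `C(C)CC1OCC2=C(C[C@H]([C@@](C)(O)C2=O)OC(=O)c2c(c(O)c([c:3]c2C)OC[CH:7]=[CH2:6])OC)C=1>>Cc1[c:3]2[C@H:7]([CH2:6])COc2c(O)c(c1C(O[C@@H]1CC2=C(C(=O)[C@]1(C)O)COC(=C2)CCC)=O)OC`: C7-C3. No bond is drawn as breaking. C6-C7 is double on the left and drops to a single bond on the right, where C6 is drawn as a methylene carbon with an unpaired electron. As drawn, the step is a five-membered ring closure by an aryl radical onto an allyl group.

Now the neighbours. C3 is the ring carbon with the open valence, and it stands between the carbon carrying the ether oxygen of the allyl group and the carbon carrying the methyl group. C7 is the inner alkene carbon of the allyl group, bonded to C6 and to the methylene next to that ether oxygen. The ester, methoxy and hydroxyl groups occupy the other three ring carbons, and the drawing leaves the alcohol part of the ester unchanged.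

In the reactant the computation shows C6-C7 of length 1.32 Å at the path's start. How close have C3 and C7 come at the saddle point, and what has become of C6-C7 there? The optimised saddle point shows C7-C3 of length 2.32 Å in the transition state and C6-C7 measuring 1.34 Å at the saddle. Beside that picture stands C7-C3 measuring 1.53 Å at the path's end, with C6-C7 measuring 1.48 Å at the product end.

What does it cost to reach that saddle point? A neural network potential named OrbMol v2 gave the structures and energies. Barriers start from the minimum on the reactant side, as gas-phase electronic energy. In the calculation the climb comes out as a barrier of 2.9 kcal/mol. And where does the step finish? For the whole step, the calculation shows a reaction energy that comes to -33.2 kcal/mol between the path's two minima. The barrier belongs to a single initial conformer. The potential aims to copy ωB97M-V with def2-TZVPD.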